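What can be read off the drawing before any number is asked for? The reactant is `N/C=C(/N)[C@@H](O)C=O`, with labels `N/[CH:7]=[C:1](/N)[C@@H:3](O)[CH:5]=O`. C7 carries an amino group and a hydrogen and is double-bonded to C1. C1 carries the second amino group and is joined to C3. C3 bears a hydroxyl group and the formyl carbon C5. In the product `N[C@H:7]([CH:5]=O)/[C:1](N)=[CH:3]\O` the formyl group stands on C7. The list of changes is short. C3-C5 breaks. C5-C7 forms. C1-C7 drops to a single bond, and C3-C1 rises to a double bond. The reacting atoms C1, C3, C5 and C7 form a ring of four atoms at the transition state.

What would one expect from these structures alone? The forecaster reasoned, partly in error, that the two amino groups should push electron density toward C7 and should spread any positive charge that builds up on C3; in fact only the one on C1 pushes π density toward C7, and only the one on C7 can spread a charge on C3. It reasoned that this donor support would let the old bond to the formyl carbon stretch at the outset, and that the new bond would close afterwards. The forecaster thought that the formyl fragment would be a poor anion, so that C5 would have to be caught while still partly held. It expected a path in two stages through a single saddle, cleavage and then bond formation. The forecaster judged that the product should lie somewhat above the reactant, so that the transition state should be late. It held that a shift of this kind would be costly in itself, and that the donor support would take part of the cost away.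

Each of these guesses needs a number. Two conventions have to be fixed beforehand: unless something else is named, an energy here is an electronic energy at B3LYP-D3(BJ)/def2-SVP in the gas phase, and a barrier is counted from the minimum at the reactant end of the path, and the bond orders are of Wiberg's kind, in the IAO basis.

Where do the two bonds to C5 stand at the start of the stretch? The calculation gives that at 1% of the stretch of the path in which the bonds change the electronic energy at B3LYP-D3(BJ)/def2-SVP in the gas phase is 12.4 kcal/mol above the minimum at the reactant end of the path, with C5-C7 at 2.52 Å (bond order 0.10), C3-C5 at 1.53 Å (0.93).

The next thing to know is how high the path goes. The calculation gives a barrier of 41.7 kcal/mol in electronic energy above the minimum at the reactant end of the path at B3LYP-D3(BJ)/def2-SVP in the gas phase. Does a second functional on the same geometry say something else? It gives a barrier of 42.5 kcal/mol in electronic energy above the minimum at the reactant end of the path at ωB97M-V/def2-TZVP//B3LYP-D3(BJ)/def2-SVP in the gas phase. On the height, the blind forecast of 30.0 kcal/mol for the barrier in electronic energy above the minimum at the reactant end of the path at B3LYP-D3(BJ)/def2-SVP in the gas phase came out 11.7 kcal/mol too low.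

Where on the stretch does this top lie? According to the calculation, the transition state comes at 51% of the stretch of the path in which the bonds change. On its position, the blind forecast that the transition state would be late does not hold: judged by how far the bond changes have come, the transition state is central.

What remains of the old bond beyond the top, and how far has the new one closed? The place to look is the formyl carbon between its two partners: at 75% of the stretch of the path in which the bonds change the electronic energy at B3LYP-D3(BJ)/def2-SVP in the gas phase is 27.5 kcal/mol above the minimum at the reactant end of the path, with C5-C7 at 1.59 Å (bond order 0.87), C3-C5 at 2.16 Å (0.25).

Which of the two bonds moves ahead of the other? The calculation finds that C5-C7 reaches half of its change at 43% of the stretch of the path in which the bonds change, while C3-C5 reaches half of its change at 58% of that stretch. On the sequence, the blind forecast that C3-C5 would change before C5-C7 along the path does not hold: along the path C5-C7 changes before C3-C5.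

Does the path split into separate phases? On its shape, the forecast that the path would run in two stages does not hold: the path has a single stage.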